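`C1CCC([C:6](/[CH:4]=[CH:3]\[CH:9]=[CH2:2])=[CH2:8])C1`

The one substituent here is a cyclopentyl group, and it sits on C6, an inner carbon of the reacting chain, right next to the chain end C8. The other reacting carbons carry hydrogen alone: C8 and C2 are plain methylene ends, and C4, C3 and C9 each hold one hydrogen. The cyclopentyl group is a saturated five-membered ring, and none of its bonds changes in the reaction as drawn. The molecule holds carbon and hydrogen alone and carries no charge.

The starting material is `C1CCC([C:6](/[CH:4]=[CH:3]\[CH:9]=[CH2:2])=[CH2:8])C1`. Read along the chain, the carbons run C8, C6, C4, C3, C9, C2: an open chain of six carbons with three double bonds, between C8 and C6, between C4 and C3, and between C9 and C2.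

The two chain ends join: C2-C8 forms, and this new bond closes the ring. In the same step, C6-C8 drops to a single bond, C3-C4 drops to a single bond, and C2-C9 drops to a single bond. C4-C6 rises to a double bond, and C3-C9 rises to a double bond. Nothing leaves the molecule, and both sides hold the same atoms.

The product is `C1CCC([C:6]2=[CH:4][CH:3]=[CH:9][CH2:2][CH2:8]2)C1`. It is a cyclohexadiene: a six-membered carbon ring with two double bonds in it, joined by one single bond. C2 and C8 are now neighbouring methylene groups in the ring, each with two hydrogens. The cyclopentyl group stays on C6, which is now a ring carbon bonded to C8 and double-bonded to C4. C9 stands at the other end of the diene unit, bonded to C2.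

For this reaction's class there is a card, counted over 39 reactions that we computed ourselves; as drawn, each is a 6 pi electrocyclic ring closure, and each has a path that joins its two ends; all of them start from a 2-substituted hexatriene. A barrier counts from the minimum at the reactant end of the path; all energies are electronic, at ωB97M-V/def2-TZVP//B3LYP-D3(BJ)/def2-SVP in the gas phase. Eight of ten barriers of the card lie between 21.2 kcal/mol and 24.1 kcal/mol; the median is 22.8 kcal/mol. The card's test on itself: each member is left out in turn and given the median of the others; the mean absolute error is 1.0 kcal/mol, and 90% of the estimates lie within two kcal/mol. The card's estimate for this reaction, made without it, comes to 22.8 kcal/mol. Computed for this reaction itself, the barrier is 23.5 kcal/mol. This barrier lies inside the span in which eight of ten of the card's barriers lie. At 0.7 kcal/mol too low, the estimate's miss is about as large as the card's mean error of 1.0 kcal/mol. At the saddle point, for C2-C8 eight of ten of the card's reactions have 2.27 Å to 2.29 Å, the card estimates 2.28 Å, and the calculation gives 2.28 Å. The saddle point is central, judged by how far the bond changes have come.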